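`CC(=O)[N-:7][N+:3](C)=[CH2:5].CNC(=O)[CH:2]=[CH2:1]`

Acetyl on N7, methyl on N3 and a methylcarbamoyl group on C2 are the groups that sit on the reacting atoms of `CC(=O)[N-:7][N+:3](C)=[CH2:5].CNC(=O)[CH:2]=[CH2:1]>>CNC(=O)[C@@H:2]1[CH2:5][N:3](C)[N:7](C(C)=O)[CH2:1]1`. The step drawn here, read from left to right, is a 1,3-dipolar cycloaddition of an azomethine imine to an alkene. The azomethine imine `[CH2:5]=[N+:3](C)[N-:7]C(C)=O` is an open chain of three atoms, C5, N3 and N7. C5 is a methylene end, joined by a double bond to N3, which carries the formal positive charge. N7 carries the formal negative charge and is bonded to N3 and to the carbonyl carbon of the acetyl group. The alkene `[CH2:1]=[CH:2]C(=O)NC` has two ends: C1, a methylene end, and C2, which bears one hydrogen and is bonded to the carbonyl carbon of the methylcarbamoyl group. On the product side stands one molecule, `CNC(=O)[C@@H:2]1[CH2:5][N:3](C)[N:7](C(C)=O)[CH2:1]1`. It is a saturated five-membered ring of two neighbouring nitrogens and three carbons, with a formal charge on neither nitrogen. C5-C2 forms between the methylene end of the dipole and the substituted alkene carbon. N7-C1 is a new bond between the acetyl-bearing nitrogen and the methylene end of the alkene. C5-N3 drops to a single bond, and C2-C1 drops to a single bond. C2, now a stereocentre, is drawn with one defined configuration. Electronic energies in the gas phase are used throughout; only the level of the energy changes: the geometries are those of B3LYP-D3(BJ)/def2-SVP; by reaction energy is meant the difference between the separate, relaxed molecules of the two sides. The reaction energy of this step is -46.3 kcal/mol at M06-2X/def2-TZVP, -48.7 kcal/mol at ωB97M-V/def2-TZVP; that is a shift of -2.4 kcal/mol. Among the 238 steps counted for this class, the shift has its median at -2.9 kcal/mol; -3.4 kcal/mol to -2.3 kcal/mol holds eight of ten; this step is among those counted and lies inside that span. For a further step in this class, the class's rule gives its reaction energy at ωB97M-V/def2-TZVP as the one at M06-2X/def2-TZVP less 2.9 kcal/mol; the margin is 0.6 kcal/mol, that span's farthest reach from its median; what the margin covers is the shift's spread among the counted steps, not the error of either level. On this step: -46.3 kcal/mol less 2.9 kcal/mol gives -49.2 kcal/mol, where ωB97M-V/def2-TZVP gives -48.7 kcal/mol, 0.5 kcal/mol away, inside the margin.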